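On seeing the structures, the forecaster thought of a hydrogen molecule adding across one ring bond of a four-membered ketone. The starting materials are `CC1C[C:4](C)(C)[C:7]1=O` and `[H][H]`, and the product is the open-chain aldehyde `C[CH:4](C)CC(C)[CH:7]=O`. To name the two molecules: partner A is `[H][H]`, which bears Ha and Hb, and partner B is `CC1C[C:4](C)(C)[C:7]1=O`, which bears C4 and C7. C4 is the ring carbon that carries two methyl groups, and C7 is the carbonyl carbon next to it. The drawn structures show which bonds are involved. C4-C7 breaks, and that opens the ring. Hb-Ha breaks as well. C4-Hb forms and C7-Ha forms. The four reacting atoms make up a ring of four atoms at the transition state.

The forecaster reasoned that four bonds changing around one small cycle would be an unfavourable way for electrons to reorganise. It reasoned that both old bonds should be largely broken by the time the two new bonds to hydrogen could form, so a very large barrier was expected. The forecaster thought that opening the small ring would give some energy back. It reasoned that the two methyl groups on C4 and the neighbouring carbonyl group should weaken the ring bond. The forecaster pictured C7 accepting a hydride-like Ha, while C4 was expected to take a proton-like Hb. The forecaster judged that these features would temper the barrier, but that it should still be very large.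

For the geometry, the forecaster expected the ring bond to be stretched a good way toward breaking. The new bond from C4 to Hb was expected to be still forming. The forecaster reasoned that bond breaking would be advanced and bond making incomplete, so it expected a central transition state.

Now to the calculation, starting with the geometry. The ring bond starts with C4-C7 at 1.54 Å at the reactant end of the path, and the hydrogen molecule has Hb-Ha at 0.76 Å. At the saddle point the calculation gives C4-Hb at 1.58 Å and C7-Ha at 1.53 Å and Hb-Ha at 1.02 Å and C4-C7 at 1.97 Å at the transition state. The finished aldehyde shows C4-Hb at 1.11 Å at the product end of the path and C7-Ha at 1.12 Å.

How far has each bond changed at that point? A word on the measures: bond orders are Wiberg bond orders in the IAO basis and charges are IAO charges, at B3LYP-D3(BJ)/def2-SVP. For the two old bonds, Hb-Ha has made 69% of its change in bond order at the transition state, and C4-C7 has made 53% of its change in bond order. For the two new bonds, C7-Ha has made 38% of its change in bond order, and C4-Hb has made 18% of its change in bond order. Over all four, on average the four forming and breaking bonds stand at 44% of their change in bond order. As for the shape of the path, the path has a single stage.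

The charges speak to the picture of the two hydrogens. The calculation gives a charge of 0.21 e on Hb at the transition state and a charge of -0.05 e on Ha. Between the molecules, partner A has given up 0.16 e of charge at the transition state.

What remains is the height of the climb. On conventions, energies are given in electronic energy at ωB97M-V/def2-TZVP//B3LYP-D3(BJ)/def2-SVP in the gas phase, unless something else is named, and a barrier is counted from the separated molecules. The calculation gives a 68.5 kcal/mol barrier in electronic energy above the separated molecules at ωB97M-V/def2-TZVP//B3LYP-D3(BJ)/def2-SVP in the gas phase.

Now the verdicts, item by item. On the barrier: the blind forecast of 90.0 kcal/mol for the barrier in electronic energy above the separated molecules at ωB97M-V/def2-TZVP//B3LYP-D3(BJ)/def2-SVP in the gas phase came out 21.5 kcal/mol too high. On the ring bond: the blind forecast of 2.15 Å for C4-C7 at the transition state came out 0.18 Å too long. On the new bond at C4: the forecast of 1.55 Å for C4-Hb came out 0.03 Å too short, which counts as a hit. On the position of the transition state: the blind forecast that the transition state would be central holds: this is a central transition state.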